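Look at what sits on the labelled atoms of this reaction: `CC(=O)C[c:9]1[n:5][n:8][n:3](C)[n:1]1>>CC(=O)C[C:9]#[N+:1][N-:3]C.[N:5]#[N:8]`. As drawn, from left to right, this step is a loss of dinitrogen from a 2-substituted tetrazole to a nitrile imine. What do you see at C9? It is the one carbon of the five-membered ring in `CC(=O)C[c:9]1[n:5][n:8][n:3](C)[n:1]1`, and it carries a methylene group joined to a ketone carbonyl, whose carbon bears a methyl group. And the four ring nitrogens? N1 stands between C9 and N3, N5 stands between C9 and N8, and a second methyl group sits on N3, while N5 and N8 bear no substituent. As drawn, the reactant has no formal charge on any atom. Which bonds must break? C9-N5 breaks and N3-N8 breaks, and these two cuts release N5 and N8 from the ring as `[N:5]#[N:8]`. What do you find in that small molecule? N8-N5 is drawn there as a triple bond. What remains of the reactant is the open chain `C[N-:3][N+:1]#[C:9]CC(C)=O`. In that chain, you find C9 joined to N1 by a triple bond, a formal plus charge on N1, and a formal minus charge on N3, which keeps its methyl group. The barriers told here are electronic energies, all at B3LYP-D3(BJ)/def2-SVP; the structures are the gas-phase ones throughout, and a solvent model is laid on them in single-point calculations; a barrier is counted from the reactant at its lowest located minimum. For this step the calculation gives a barrier of 47.7 kcal/mol in a conductor-like polarizable continuum model of acetonitrile and of 48.1 kcal/mol in the SMD (solvation model based on density) continuum model of acetonitrile; that makes a shift of +0.4 kcal/mol. Taking the 274 counted steps of the class together, eight of ten shifts lie from +0.7 kcal/mol to +1.3 kcal/mol, around a median of +1.1 kcal/mol; this step belongs to those counted and lies below that span. When a further step of the class is taken up, the barrier in the SMD model of acetonitrile is estimated as the one in the conductor-like model of acetonitrile plus 1.1 kcal/mol; the margin that goes with the estimate is 0.4 kcal/mol, the farthest that the span runs from its median; that margin is on the change of model alone. Carried out on this step, the rule gives 47.7 kcal/mol plus 1.1 kcal/mol, that is 48.8 kcal/mol, while the SMD model of acetonitrile gives 48.1 kcal/mol; the two lie 0.7 kcal/mol apart, outside the margin; the barrier in the conductor-like model of acetonitrile, left as it is, lies 0.4 kcal/mol from the value computed in the SMD model of acetonitrile: nearer than the rule's estimate.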